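`C[CH:4]=[C:5]=O.FC(F)(F)[CH:1]=[O:2]>>C[C@H:4]1[C:5](=O)[O:2][C@H:1]1C(F)(F)F`

`C[CH:4]=[C:5]=O.CC(C)(C)[CH:1]=[O:2]>>CC(C)(C)[C@H:1]1[C@@H:4](C)[C:5](=O)[O:2]1`

As drawn, from left to right, either reaction is a [2+2] cycloaddition of a ketene with a carbonyl compound to a beta-lactone.

The single change between the two structures is the group on C1: a trifluoromethyl group in the trifluoromethyl member, a tert-butyl group in the tert-butyl member. The ketene partner is the same in both: C4 carries a methyl group and a hydrogen and is double-bonded to C5, and C5 is double-bonded to its oxygen. The other partner is an aldehyde, with C1 carrying a hydrogen and the varied group and double-bonded to O2. That makes it trifluoroacetaldehyde in the trifluoromethyl member and pivalaldehyde in the tert-butyl member. In both reactions two bonds form: C4-C1 joins the methyl-bearing ketene carbon to the aldehyde carbon, and C5-O2 joins the central ketene carbon to the aldehyde oxygen. No bond is drawn as breaking: C4-C5 drops to a single bond, and C1-O2 drops to a single bond. The varied group sits directly on C1, an atom that takes on a new bond. Each product is a four-membered ring of three carbons and one oxygen. The ring runs C4, C5, O2, C1; C5 keeps its outer oxygen as a carbonyl, C4 keeps the methyl group, and C1 keeps the varied group.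

A barrier means, for both members, the height above the separated molecules; every barrier below is an electronic energy in the gas phase; gaps of 1.0 kcal/mol or less are left uncalled; no structure is optimised anew for either level: the geometries are those of B3LYP-D3(BJ)/def2-SVP.

At M06-2X/def2-TZVP the barrier is 18.8 kcal/mol for the trifluoromethyl member and 25.2 kcal/mol for the tert-butyl member: the two lie 6.4 kcal/mol apart, and the trifluoromethyl member has the lower barrier.

At ωB97M-V/def2-TZVP one finds a barrier of 17.7 kcal/mol for the trifluoromethyl member and of 24.3 kcal/mol for the tert-butyl member: the trifluoromethyl member has the lower barrier, by 6.6 kcal/mol.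

With the change of level the trifluoromethyl member's barrier moves by -1.1 kcal/mol and the tert-butyl member's by -0.9 kcal/mol: the gap (the tert-butyl member's barrier less the trifluoromethyl member's) goes from +6.4 kcal/mol to +6.6 kcal/mol and so moves by 0.2 kcal/mol.

Over 461 counted pairs, made of 357 reactions of this class, 1.0 kcal/mol is the median size of a barrier's move and 0.2 kcal/mol that of a gap's; eight of ten gaps move by 0.6 kcal/mol or less; of the 335 pairs whose gap is called at M06-2X/def2-TZVP, the order at ωB97M-V/def2-TZVP is the same in 322, the reverse in none and too close to call in 13; this pair is among those counted.

With a further pair of the class in view, carry the gap over from M06-2X/def2-TZVP to ωB97M-V/def2-TZVP unchanged and allow 0.6 kcal/mol, which covers eight cases of ten; a single barrier is another matter: its median move, 1.0 kcal/mol, is at least twice the gap's, 0.2 kcal/mol; what is counted is what the change of level does to a pair's gap, not the error of either level.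

With 0.2 kcal/mol, the move of this pair's gap lies within the allowance of 0.6 kcal/mol; the trifluoromethyl member has the lower barrier at M06-2X/def2-TZVP and at ωB97M-V/def2-TZVP alike: the order holds.

How often such an estimate holds was counted on some computed cases of the class; for further cases it may hold less often.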